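`[N-:7]=[N+:1]=[O:9].C[C:2](C(=O)C(F)(F)F)=[CH2:8]`

The alkene carbon C2 carries a methyl group and a trifluoroacetyl group, and its partner C8 is an unsubstituted methylene end, as the drawn reaction shows: `[N-:7]=[N+:1]=[O:9].C[C:2](C(=O)C(F)(F)F)=[CH2:8]>>C[C@@:2]1(C(=O)C(F)(F)F)[N:7]=[N:1][O:9][CH2:8]1`. The other partner is a chain of three atoms, with N1 between N7 and O9, a formal negative charge on N7 and a formal positive charge on N1. As drawn, from left to right, this step is a 1,3-dipolar cycloaddition of nitrous oxide to an alkene. The new bonds are O9-C8 and N7-C2. C8-C2 drops to a single bond, and O9-N1 drops to a single bond. The drawn product is a ring of five atoms: C2, N7, N1, O9 and C8. The trifluoroacetyl group stays on C2 as a non-reacting group, and the arrangement is s-cis: its carbonyl oxygen lies on the same side of its bond to C2 as the double bond C8-C2.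

The forecaster reasoned that nitrous oxide was a poor dipole and needed an electron-rich partner. The trifluoroacetyl group on C2 should pull electron density out of the double bond and make that match worse. The forecaster judged the barrier from that mismatch. Nitrous oxide should also lose much of its stabilization on reaction, and the ring with its nitrogen-nitrogen double bond next to an oxygen should be weak. The forecaster expected the reaction to release energy, but the electron-poor alkene should add no help.

Unless something else is named, barriers are counted from the separated molecules and given in electronic energy, in the gas phase, at ωB97M-V/def2-TZVP//B3LYP-D3(BJ)/def2-SVP. The calculation arrives at a barrier of 30.0 kcal/mol at ωB97M-V/def2-TZVP//B3LYP-D3(BJ)/def2-SVP in the gas phase, in electronic energy, above the separated molecules. On the height of the climb, the blind forecast of 34.0 kcal/mol for the barrier in electronic energy above the separated molecules at ωB97M-V/def2-TZVP//B3LYP-D3(BJ)/def2-SVP in the gas phase proved 4.0 kcal/mol too high.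

The same structures can be taken through other levels of theory, and the barrier in electronic energy above the separated molecules in the gas phase, always with the saddle point and the minima on both sides as optimised at B3LYP-D3(BJ)/def2-SVP, comes to 24.8 kcal/mol at B3LYP-D3(BJ)/def2-SVP, 22.8 kcal/mol at B3LYP-D3(BJ)/6-31G(d), 28.4 kcal/mol at PBE0-D3(BJ)/def2-TZVP, 33.5 kcal/mol at ωB97X-D/def2-TZVP and 30.0 kcal/mol at ωB97M-V/def2-TZVP. Each level can also be set against the one that supplied the geometries. From B3LYP-D3(BJ)/def2-SVP to B3LYP-D3(BJ)/6-31G(d)//B3LYP-D3(BJ)/def2-SVP the barrier, counted from the separated molecules, falls by 2.0 kcal/mol; both barriers are in electronic energy in the gas phase. In the next comparison, from B3LYP-D3(BJ)/def2-SVP to PBE0-D3(BJ)/def2-TZVP//B3LYP-D3(BJ)/def2-SVP the barrier, counted from the separated molecules, rises by 3.6 kcal/mol; both barriers are in electronic energy in the gas phase. The last comparison runs the same way: from B3LYP-D3(BJ)/def2-SVP to ωB97X-D/def2-TZVP//B3LYP-D3(BJ)/def2-SVP the barrier, counted from the separated molecules, rises by 8.7 kcal/mol; both barriers are in electronic energy in the gas phase.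

What remains is where the step leads. The path has a reaction energy of 2.3 kcal/mol at B3LYP-D3(BJ)/def2-SVP in the gas phase, in electronic energy, between the minima at the two ends of the path. It also has a reaction energy of -3.7 kcal/mol at ωB97M-V/def2-TZVP//B3LYP-D3(BJ)/def2-SVP in the gas phase, in electronic energy, between the minima at the two ends of the path. The two sides show a reaction energy of -5.2 kcal/mol at ωB97M-V/def2-TZVP//B3LYP-D3(BJ)/def2-SVP in the gas phase, in electronic energy, between the separate, relaxed molecules of the two sides. The blind forecast of -12.0 kcal/mol for the reaction energy in electronic energy between the separate, relaxed molecules of the two sides at ωB97M-V/def2-TZVP//B3LYP-D3(BJ)/def2-SVP in the gas phase proved 6.8 kcal/mol too low.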